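Start with the groups in `CC[C:3]#[N+:4][CH2-:6].CCC/[CH:8]=[CH:7]/C>>CCC[C@H:8]1[CH2:6][N:4]=[C:3](CC)[C@@H:7]1C`. In the left-hand molecule, C3 carries an ethyl group and is bonded to N4, which has the formal positive charge. On the other side of N4 sits C6, a methylene end with the formal negative charge and no other substituent. The alkene has a methyl group on C7 and a propyl chain on C8, with one carbon substituent and one hydrogen on each alkene carbon. Reading across the arrow, the drawing pairs the ends this way: C3-C7 forms, and C6-C8 forms. C7-C8 drops to a single bond, and C3-N4 drops from a triple to a double bond. The product is a ring of five atoms, with the ethyl group still on C3, the methyl group still on C7 and the propyl chain still on C8.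

The step drawn here, read from left to right, is a 1,3-dipolar cycloaddition of a nitrile ylide to an alkene.

The saddle point and the minima on both sides were optimised at B3LYP-D3(BJ)/def2-SVP, and every other level here is a single point on those geometries. For anyone planning this chemistry, the open questions are plain ones. How high is the barrier at each level? What energy does each level assign to the whole step? And how far, and in which direction, does each number sit from the one at the geometry's own level?

Unless something else is named, barriers are counted from the separated molecules and given in electronic energy, in the gas phase, at B3LYP-D3(BJ)/def2-SVP. For this pair of molecules, the calculation gives a barrier of 5.8 kcal/mol above the separated molecules, in electronic energy at B3LYP-D3(BJ)/def2-SVP in the gas phase. Single points on those geometries then supply a barrier of 9.2 kcal/mol above the separated molecules, in electronic energy at M06-2X/def2-TZVP//B3LYP-D3(BJ)/def2-SVP in the gas phase. The remaining level supplies a barrier of 8.0 kcal/mol above the separated molecules, in electronic energy at ωB97X-D/def2-SVP//B3LYP-D3(BJ)/def2-SVP in the gas phase.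

Now the whole step, from the two starting molecules to the ring. For the ring product, the starting entry is a reaction energy that comes to -69.8 kcal/mol between the separate, relaxed molecules of the two sides, in electronic energy at B3LYP-D3(BJ)/def2-SVP in the gas phase. Next comes a reaction energy that comes to -72.5 kcal/mol between the separate, relaxed molecules of the two sides, in electronic energy at M06-2X/def2-TZVP//B3LYP-D3(BJ)/def2-SVP in the gas phase. The last entry is a reaction energy that comes to -79.6 kcal/mol between the separate, relaxed molecules of the two sides, in electronic energy at ωB97X-D/def2-SVP//B3LYP-D3(BJ)/def2-SVP in the gas phase.

That leaves the barrier at each single-point level, set against the geometry's own level. In electronic energy in the gas phase, the change from B3LYP-D3(BJ)/def2-SVP to M06-2X/def2-TZVP//B3LYP-D3(BJ)/def2-SVP raises the barrier, counted from the separated molecules, by 3.4 kcal/mol. For the remaining level, in electronic energy in the gas phase, the change from B3LYP-D3(BJ)/def2-SVP to ωB97X-D/def2-SVP//B3LYP-D3(BJ)/def2-SVP raises the barrier, counted from the separated molecules, by 2.2 kcal/mol.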